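`C[SiH:1](C)[O:9]/[CH:7]=[CH:6]\[CH:8]=[N:2]\c1ccccc1>>C[SiH:1](C)[N:2](c1ccccc1)/[CH:8]=[CH:6]\[CH:7]=[O:9]`

`C/[N:2]=[CH:8]/[CH:6]=[CH:7]\[O:9][SiH:1](C)C>>C[N:2](/[CH:8]=[CH:6]\[CH:7]=[O:9])[SiH:1](C)C`

As drawn, from left to right, either reaction is a 1,5-shift of a silyl group from oxygen to nitrogen.

The phenyl member and the methyl member share one reacting frame. In each reactant a dimethylsilyl group, with one hydrogen on silicon, is bound through Si1 to O9. O9 stands on C7 of an open three-carbon chain of C7, C6 and C8, and C8 carries N2 at the other end. C7 and C6 are joined by a double bond, as are C8 and N2, which makes each reactant a silyl enol ether and an imine in one open chain. In both members the bond N2-Si1 forms and the bond O9-Si1 breaks. Along the chain, C6-C7 drops to a single bond, C8-C6 rises to a double bond, N2-C8 drops to a single bond and C7-O9 rises to a double bond. The one group that differs stands on N2: a phenyl group, bound through a ring carbon, in the phenyl member, and a methyl group in the methyl member. It sits directly on a reacting atom, the nitrogen that gains the bond to silicon. Each product is an enamine with an aldehyde carbonyl at C7, and its N2 bears the silyl group and the group that differs.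

At 1.0 kcal/mol or less a gap counts as too close to call; every barrier below is an electronic energy in the gas phase; the geometries come from B3LYP-D3(BJ)/def2-SVP for both levels; the two barriers have one kind of zero: the reactant at its lowest located minimum.

The phenyl member comes to a barrier of 8.3 kcal/mol at M06-2X/def2-TZVP, the methyl member to one of 4.4 kcal/mol; the methyl member's is the lower by 3.9 kcal/mol.

The barriers at ωB97M-V/def2-TZVP are 6.5 kcal/mol for the phenyl member and 3.6 kcal/mol for the methyl member; the methyl member's is the lower by 2.9 kcal/mol.

The barriers move by -1.8 kcal/mol for the phenyl member and by -0.8 kcal/mol for the methyl member between M06-2X/def2-TZVP and ωB97M-V/def2-TZVP; the gap, the methyl member's barrier less the phenyl member's, goes from -3.9 kcal/mol to -2.9 kcal/mol: a move of 1.0 kcal/mol.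

Taking the counted pairs of the class together, 72 pairs of 62 reactions, the median size of a barrier's move is 1.3 kcal/mol, that of a gap's move 0.4 kcal/mol; 0.7 kcal/mol or less holds for eight of ten gaps; 51 of the pairs have a gap that is called at M06-2X/def2-TZVP: at ωB97M-V/def2-TZVP the order is kept in 50 of these, turned round in none and too close to call in 1; the count holds this pair too.

With a further pair of the class in view, take the gap at M06-2X/def2-TZVP as the estimate of the gap at ωB97M-V/def2-TZVP, usually to within 0.7 kcal/mol; a single barrier is another matter: its median move, 1.3 kcal/mol, is at least twice the gap's, 0.4 kcal/mol; none of these numbers says how accurate either level is.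

With 1.0 kcal/mol, the move of this pair's gap lies beyond the 0.7 kcal/mol that eight of ten keep; the order of the two holds, with the methyl member the lower at M06-2X/def2-TZVP as at ωB97M-V/def2-TZVP.

How often such an estimate holds was counted on some computed cases of the class; for further cases it may hold less often.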